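A: In `c1cccc(Cn2c3ncnc(c3nc2)-[c:4]2[cH:8]cco2)c1F.[CH3:7]>>C1[C@@H:8]([CH3:7])[C:4](OC=1)c1c2ncn(c2ncn1)Cc1ccccc1F` the bond to make is C8-C7, and no bond has to break. C4-C8, a ring bond of the substrate, turns into a single bond. The change drawn is an attack of a small carbon radical at a ring carbon of a five-membered aromatic ring.

B: What sits on the reacting atoms?

A: The substrate holds a five-membered ring with one oxygen, joined through one of its carbons to a fused ring system that bears a fluorobenzyl group on nitrogen. C4 is that carbon, bonded to the ring oxygen as well. C8, its neighbour, carries one hydrogen. The methyl radical brings C7.

B: And where does the unpaired electron stand in the product?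

A: On C4, as drawn. C8 then holds C7 and its hydrogen, and the two remaining ring carbons share a double bond.

B: How far apart are C7 and C8 at the saddle, and how long is C4-C8 there?

A: The transition state shows a C8-C7 separation of 2.28 Å at the saddle, with C4-C8 of length 1.38 Å at the saddle beside it.

B: And the ring bond on the two sides of the step?

A: The two sides show C4-C8 at 1.36 Å at the path's start and a C4-C8 distance of 1.50 Å at the product end of the path.

B: And the new bond?

A: The computation shows C8-C7 measuring 1.54 Å at the product end of the path.

B: How large is the barrier, then?

A: Now the energies: the zero is the isolated molecules, in gas-phase electronic energy. Both energies and geometries stem from a neural network potential, OrbMol v2. The step has a 6.4 kcal/mol barrier. One starting conformer lies behind the barrier.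

B: And where does the energy of the step come out?

A: The step comes with a -27.0 kcal/mol reaction energy, between the separate, relaxed molecules of both sides. The potential imitates ωB97M-V with def2-TZVPD. The energy of the separated reactants was raised by four tenths of a kcal/mol, to agree with DFT on related steps.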